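At the reactant end of the path stand two molecules with all their bonds as drawn: the pyridine `Fc1ccc(-c2ccncc2)cc1` and the peracid `CC(=O)OO`. With the reacting atoms labelled, the whole step is drawn as `Fc1ccc(-c2cc[n:2]cc2)cc1.C[C:5](=[O:1])[O:9][OH:6]>>Fc1ccc(-c2cc[n+:2]([O-:6])cc2)cc1.C[C:5]([OH:1])=[O:9]`. The step drawn here, read from left to right, is an oxidation of a pyridine at nitrogen to its N-oxide by a peracid.

On the pyridine side the atom to watch is N2, the ring nitrogen, which is bonded only to its two ring carbons and carries no oxygen on the left of the arrow. The fluorophenyl group hangs on the pyridine ring and is drawn alike on both sides. On the peracid side the chain runs from the methyl group to C5, then O9, then O6, and H6 is the hydrogen on O6. C5 also has a double bond to O1.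

Set the two sides against each other, and two bonds form, N2-O6 and H6-O1, and two break, O6-H6 and O6-O9. So O6 leaves the peracid for N2, and H6 moves from O6 over to O1. In the acid on the right, C5-O1 drops to a single bond and O9-C5 rises to a double bond. The drawing gives the atoms; height and sequence have to come from the calculation.

For the numbers below, the level is B3LYP-D3(BJ)/def2-SVP in the gas phase and the energies are given in electronic energy, unless something else is named; a barrier is counted from the complex of the two partners. Likewise, by bond order is meant the Wiberg bond order in the IAO basis, by charge the IAO charge.

Where on the path does the transition state lie? The transition state lies at 45% of the stretch of the path in which the bonds change. The bonds to look at there are N2-O6 and O6-O9, the new link to the nitrogen and the oxygen-oxygen link. At 45% of the stretch of the path in which the bonds change the electronic energy at B3LYP-D3(BJ)/def2-SVP in the gas phase is 26.0 kcal/mol above the complex of the two partners, with N2-O6 at 1.81 Å (bond order 0.49), H6-O1 at 1.59 Å (0.17), O6-H6 at 1.02 Å (0.69), O6-O9 at 1.89 Å (0.45).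

How high is the barrier? The calculation finds a 26.0 kcal/mol barrier in electronic energy above the complex of the two partners at B3LYP-D3(BJ)/def2-SVP in the gas phase. Right beside it stands a 31.5 kcal/mol barrier in electronic energy above the complex of the two partners at ωB97M-V/def2-TZVP//B3LYP-D3(BJ)/def2-SVP in the gas phase.

How far have the four bonds moved by then? At the transition state the four forming and breaking bonds stand, on average, at 30% of their change in bond order; under 40% counts as early and over 60% as late, so it is early; the per cent of the stretch measures something else, the place on the way. Around H6, two bonds share one hydrogen. Which of O6-H6 and H6-O1 is further along at the transition state? H6-O1 is further along than O6-H6 at the transition state.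

The path runs in one stage. Within it, do the bonds change together or one after the other? Along the path O6-O9 changes before O6-H6, and along the path N2-O6 changes before H6-O1. At which point of the stretch is O6-O9 half changed? O6-O9 is half changed at 41% of the stretch of the path in which the bonds change. And O6-H6? O6-H6 is half changed at 88% of that stretch.

Then the bonds to watch are O6-H6 and H6-O1, the pair around H6. At 75% of the stretch of the path in which the bonds change the electronic energy at B3LYP-D3(BJ)/def2-SVP in the gas phase is 18.1 kcal/mol above the complex of the two partners, with N2-O6 at 1.55 Å (bond order 0.86), H6-O1 at 1.46 Å (0.29), O6-H6 at 1.10 Å (0.57), O6-O9 at 2.15 Å (0.13).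

From the point at 75% of that stretch the energy has 47.3 kcal/mol yet to fall to the minimum at the product end of the path. The step as a whole comes out with a -29.2 kcal/mol reaction energy in electronic energy between the minima at the two ends of the path at B3LYP-D3(BJ)/def2-SVP in the gas phase.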